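Could you take me through `C[C:5](C)([CH:3](C(F)(F)F)C(F)(F)F)[N+:2](C)(C)[O-:6]>>C[C:5](C)=[C:3](C(F)(F)F)C(F)(F)F.C[N:2](C)[OH:6]`: which bonds have to be made and broken, and between which atoms?

H3-O6 has to form, and H3-C3 and C5-N2 have to break. As drawn, from left to right, this step is a Cope elimination.

Start with the single reactant, an amine oxide. Its nitrogen, N2, carries the formal positive charge and bears two methyl groups, O6 and C5. O6 carries the formal negative charge and is bonded to N2 alone. The two formal charges stand on neighbouring atoms, and the molecule as a whole is neutral. C5 carries no hydrogen: it bears two methyl groups, N2 and C3. C3 bears two trifluoromethyl groups, C5 and H3, and H3 is the one hydrogen on C3. Each trifluoromethyl group has three fluorine atoms, so six fluorine atoms stand on the two carbons attached to C3.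

Now read along the bonds of the reacting atoms. They make an open chain: O6, N2, C5, C3, H3. The new bond H3-O6 joins the two ends of that chain, and the break at C5-N2 parts the reactant into two molecules.

One product is an alkene. In it, C3-C5 rises to a double bond; C3 now bears two trifluoromethyl groups and C5 two methyl groups. The other product is a hydroxylamine, in which N2 bears two methyl groups and O6, and O6 bears the former H3. Both products are neutral, with no formal charge on any atom.

In this class one molecule passes through the saddle point; level, geometries and harmonic frequencies: B3LYP-D3(BJ)/def2-SVP; an ideal gas, 298.15 K, 1 atm; barriers count from the reactant at its lowest located minimum. Zero-point energy, thermal enthalpy and entropy all change on the way up; the first two changes, and minus the temperature times the third, make the electronic barrier a free energy of activation. On this step a correction of -4.5 kcal/mol links the electronic barrier, 5.6 kcal/mol, to the barrier in free energy, 1.1 kcal/mol. The entropy term alone comes to -1.0 kcal/mol: a single molecule keeps its translation and nearly all its rotation on the way to the saddle point. The corrections of 86 counted steps of the class have a median of -4.5 kcal/mol; four fifths lie from -5.5 kcal/mol to -3.5 kcal/mol; the step told here lies inside that range. Once 4.5 kcal/mol was taken off, the electronic barrier came within the margin, 1.0 kcal/mol, of the barrier in free energy in at least four of five counted steps; estimate a further step likewise. For this step the median correction gives 1.1 kcal/mol, the computed barrier 1.1 kcal/mol: a gap of 0.0 kcal/mol, inside the margin. With the geometries unchanged, a better level, ωB97M-V/def2-TZVP, gives this step an electronic barrier of 12.8 kcal/mol.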